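The forecaster thought at first sight of the two structures that this aldehyde group should be a poor partner for this ring diene, with nothing present to activate it.

The case discussed here is the step `Cl[C:8]1=[CH:5]C[CH:2]=[CH:7]1.FC(F)C[CH:4]=[O:1]>>FC(F)C[C@H:4]1[C@@H:2]2C[C@@H:5]([C:8](Cl)=[CH:7]2)[O:1]1`. As drawn, from left to right, this step is a hetero-Diels-Alder reaction of a diene with a heterodienophile. Partner A is `Cl[C:8]1=[CH:5]C[CH:2]=[CH:7]1`, which bears C2, C5, C7 and C8, and partner B is `[O:1]=[CH:4]CC(F)F`, which bears O1 and C4. Partner A is a five-membered carbon ring with a chlorine on C8, and the methylene group of that ring lies between C2 and C5. Partner B carries a difluoromethyl group on the methylene carbon next to C4. Two bonds form, C2-C4 and C5-O1. C7-C8 rises to a double bond, while C2-C7, C8-C5 and C4-O1 each drop to a single bond. The result is a six-membered ring of C2, C4, O1, C5, C8 and C7, spanned by the methylene group of partner A, with the chlorine still on C8. At the transition state the reacting atoms form a ring of six atoms, and the path at issue is the endo one.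

The forecaster reasoned that the difluoromethyl group should pull the acceptor orbital of the carbonyl down somewhat by induction. It thought the chlorine on C8 would mostly spectate and would slightly reduce the nucleophilicity of the diene. It concluded that the poor carbonyl partner should still weigh most on the barrier. The forecaster reasoned that the diene terminus should attack the electrophilic carbonyl carbon first and that the oxygen should trail. It expected C5-O1 to be clearly longer than C2-C4 at the transition state. The forecaster assumed that the reaction should be endothermic or only mildly exothermic for an unactivated aldehyde, and it concluded that the transition state should be central.

What follows concerns this one endo path and claims nothing beyond the numbers of the calculation. A convention comes first: unless something else is named, barriers are counted from the separated molecules and given in electronic energy, in the gas phase, at ωB97M-V/def2-TZVP//B3LYP-D3(BJ)/def2-SVP. A first figure for the climb is a barrier of 16.2 kcal/mol in electronic energy above the separated molecules at B3LYP-D3(BJ)/def2-SVP in the gas phase. The figure this discussion rests on is a barrier of 19.6 kcal/mol in electronic energy above the separated molecules at ωB97M-V/def2-TZVP//B3LYP-D3(BJ)/def2-SVP in the gas phase. The blind forecast of 26.0 kcal/mol for the barrier in electronic energy above the separated molecules at ωB97M-V/def2-TZVP//B3LYP-D3(BJ)/def2-SVP in the gas phase turned out 6.4 kcal/mol too high. For the step as a whole, the calculation has a reaction energy that comes to -14.5 kcal/mol in electronic energy between the separate, relaxed molecules of the two sides at ωB97M-V/def2-TZVP//B3LYP-D3(BJ)/def2-SVP in the gas phase.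

The saddle point carries a single imaginary frequency of 535i cm-1, and the path runs in one stage. Geometry comes next. The optimised structure has a C2-C4 distance of 1.98 Å at the transition state. The forecast of 2.02 Å for C2-C4 turned out 0.04 Å too long, which counts as a hit. The carbon-oxygen bond appears with a C5-O1 distance of 2.07 Å. The forecast of 2.40 Å for C5-O1 turned out 0.33 Å too long. The completed bonds show a C2-C4 distance of 1.56 Å at the product end of the path and a C5-O1 distance of 1.45 Å.

For what comes next, by bond order is meant the Wiberg bond order in the IAO basis, by charge the IAO charge, at B3LYP-D3(BJ)/def2-SVP. Between the partners, what moves? Partner A has given up 0.25 e of charge at the transition state, and partner B has taken up 0.25 e of charge at the transition state. As for the orbitals, the gap from the HOMO of partner B to the LUMO of partner A at B3LYP-D3(BJ)/def2-SVP, 6.7 eV, is larger than the gap from the HOMO of partner A to the LUMO of partner B at B3LYP-D3(BJ)/def2-SVP, 5.0 eV. The deformation of the two molecules carries its own price, and the electronic distortion energy of partner B at B3LYP-D3(BJ)/def2-SVP in the gas phase, 16.0 kcal/mol, is smaller than that of partner A, 22.0 kcal/mol. Opposite these costs stands an electronic interaction energy of -21.9 kcal/mol between the two distorted partners at the transition state at B3LYP-D3(BJ)/def2-SVP in the gas phase.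

How far have the bonds travelled at the saddle point? The two forming bonds appear as C2-C4 with a bond order of 0.50 at the transition state and C5-O1 with a bond order of 0.34. In the diene framework the structure has C7-C8 with a bond order of 1.42, C2-C7 with a bond order of 1.34 and C8-C5 with a bond order of 1.38. The carbonyl bond stands as C4-O1 with a bond order of 1.41. C2-C4 has made 52% of its change in bond order, and C5-O1 has made 37% of its change in bond order. The two forming bonds have made 44% of their change in bond order on average, and the calculation assigns a synchronicity of 0.83 at the transition state. The blind forecast that the transition state would be central holds: the saddle point is central.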